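Look first at the ring of six reacting atoms, the place where the bonds change in this step, and read it from the drawing: `Fc1ccc([C:6]([CH:8]=[CH2:4])=[CH2:7])cc1.O=[N+]([O-])[CH:1]=[CH2:9]>>O=[N+]([O-])[C@H:1]1[CH2:7][C:6](c2ccc(F)cc2)=[CH:8][CH2:4][CH2:9]1`. Follow the ring around. C7, C6, C8 and C4 make up the four-carbon chain of `[CH2:4]=[CH:8][C:6](=[CH2:7])c1ccc(F)cc1`, and C1 and C9 are the two alkene carbons of `[CH2:9]=[CH:1][N+](=O)[O-]`. The fluorinated benzene ring stands on C6, the nitro group on C1. C4-C9 forms, and C7-C1 forms, which closes the ring. C6-C7 drops to a single bond, C4-C8 drops to a single bond, C9-C1 drops to a single bond, and C8-C6 rises to a double bond. As drawn, from left to right, this step is a Diels-Alder reaction. The transition state on this path is endo, with the nitro group as the reference.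

Now ask what "the barrier" means for this one saddle point. From which starting point do you count it? Which level of theory do you use? How far does the number move when you change either of them?

Before any energy, you need a convention: what follows is electronic energy at ωB97M-V/def2-TZVP on geometries from B3LYP-D3(BJ)/def2-SVP in the gas phase, with each barrier counted from the separated molecules, wherever nothing else is named. How high, then, is this saddle point? The calculation gives a barrier that comes to 13.1 kcal/mol above the separated molecules, in electronic energy at ωB97M-V/def2-TZVP//B3LYP-D3(BJ)/def2-SVP in the gas phase.

Is that the only way to count? The two partners also form a complex at the reactant end of the path, and that minimum is a starting point of its own. Count from there and you have a barrier that comes to 17.3 kcal/mol above the complex of the two partners, in electronic energy at ωB97M-V/def2-TZVP//B3LYP-D3(BJ)/def2-SVP in the gas phase. How far apart do the two zeros lie at the level that produced the geometries? Counted from the complex of the two partners the barrier in electronic energy at B3LYP-D3(BJ)/def2-SVP in the gas phase is 6.5 kcal/mol higher than counted from the separated molecules. The depth of the complex is no sharp number here: in a double-zeta basis close partners borrow each other's basis functions, and that lowers both the complex and the transition state by a few kcal/mol against the separated molecules.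

Now return to the separated molecules, keep the same geometries, and change the level of theory. Side by side, the barrier in electronic energy above the separated molecules in the gas phase, always with the saddle point and the minima on both sides as optimised at B3LYP-D3(BJ)/def2-SVP, comes to 4.7 kcal/mol at B3LYP-D3(BJ)/def2-SVP, 7.4 kcal/mol at M06-2X/6-31G(d), 3.4 kcal/mol at PBE0-D3(BJ)/def2-SVP, 7.4 kcal/mol at PBE0-D3(BJ)/def2-TZVP and 13.1 kcal/mol at ωB97M-V/def2-TZVP. What does each level do against the one that produced the geometries? Take them one at a time. With B3LYP-D3(BJ)/def2-SVP as the reference, M06-2X/6-31G(d)//B3LYP-D3(BJ)/def2-SVP gives a barrier, counted from the separated molecules, that is 2.7 kcal/mol higher, in electronic energy in the gas phase. Next, with B3LYP-D3(BJ)/def2-SVP as the reference, PBE0-D3(BJ)/def2-SVP//B3LYP-D3(BJ)/def2-SVP gives a barrier, counted from the separated molecules, that is 1.3 kcal/mol lower, in electronic energy in the gas phase. Finally, with B3LYP-D3(BJ)/def2-SVP as the reference, PBE0-D3(BJ)/def2-TZVP//B3LYP-D3(BJ)/def2-SVP gives a barrier, counted from the separated molecules, that is 2.7 kcal/mol higher, in electronic energy in the gas phase.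

Where does the step lead?

The step has a reaction energy that comes to -48.2 kcal/mol between the minima at the two ends of the path, in electronic energy at ωB97M-V/def2-TZVP//B3LYP-D3(BJ)/def2-SVP in the gas phase. It also shows a reaction energy that comes to -46.6 kcal/mol between the minima at the two ends of the path, in electronic energy at B3LYP-D3(BJ)/def2-SVP in the gas phase.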